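Exam question: for the step `C/[CH:7]=[CH:9]/O.C[NH:8][CH:6]=O>>C[C@H:7]([CH:6]=O)[C@H:9](O)[NH:8]C`, what separates its barrier in two kinds of calculation on one set of geometries, and what allowance does that leave for a next step of the same class?

In the enol `C/[CH:7]=[CH:9]/O`, C7 bears a methyl group and C9 a hydroxyl group, at the two ends of the carbon-carbon double bond; in the amide `C[NH:8][CH:6]=O`, N8 bears a methyl group and one hydrogen, and C6 bears the carbonyl oxygen and one hydrogen.

The class of this step gathers steps that start from two molecules, drawn from a public data set and recomputed alike, in each of which, as here, a carbon-carbon bond forms, a carbon-nitrogen bond forms, a carbon-nitrogen bond breaks and a carbon-carbon double bond becomes a single bond. In the steps of one class the same bonds change and the same ones share an atom; the members have at most 10 non-hydrogen atoms.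

The amide is cut at its N8-C6 bond, which breaks, and its two fragments add across the double bond of the enol. The carbonyl fragment joins C7 through the new C6-C7 bond, and the methylamino fragment joins C9 through the new N8-C9 bond. C9-C7 drops to a single bond. At the saddle point, the reacting atoms C6, C7, C9 and N8 form a ring of four atoms. The product `C[NH:8][C@@H:9](O)[C@H:7](C)[CH:6]=O` carries a formyl group on C7 and a methylamino group beside the hydroxyl group on C9, and as drawn both of these carbons are stereocentres.

Both barriers are electronic energies in the gas phase, counted from the separated molecules, on geometries from B3LYP-D3(BJ)/def2-SVP. -6.7 kcal/mol: by so much this step's barrier moves from B3LYP/def2-SVP, 53.1 kcal/mol, to B3LYP-D3(BJ)/def2-SVP, 46.4 kcal/mol. The 217 steps of its class computed alike show -7.1 kcal/mol in the median for that change, eight of ten between -9.3 kcal/mol and -5.9 kcal/mol: this step lies inside that span. In eight of ten or more of these steps the class's median, added to the barrier at B3LYP/def2-SVP, gave the barrier at B3LYP-D3(BJ)/def2-SVP to within 2.2 kcal/mol: on a next step of the class computed alike allow for that much. Left as it stands, this step's 53.1 kcal/mol at B3LYP/def2-SVP lies 6.7 kcal/mol from its barrier at B3LYP-D3(BJ)/def2-SVP; the class's median added gives a sum of 46.0 kcal/mol, 0.4 kcal/mol away: within the allowance. This step is one of the 217 steps counted.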